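In `CCOC(=O)[C@H]1[C@H](C)[C@@H:6]2[N:8]=[N:2][C@@:3]1(C)[N:5]=[N:1]2>>CCOC(=O)[C@H]1[C@H](C)[CH:6]=[N:8][N:2]=[C:3]1C.[N:1]#[N:5]`, C3 carries a methyl group and C6 a single hydrogen. The carbon next to C3 bears an ethyl ester group and a hydrogen, the carbon next to C6 bears a methyl group and a hydrogen, and these two carbons are bonded to each other. The reactant is one molecule in which C3 and C6 are linked in three ways: through that two-carbon chain, through the pair N2 and N8, and through the pair N5 and N1. Each nitrogen pair is joined by a double bond, with N2 and N5 attached to C3, and N8 and N1 attached to C6. C3-N5 breaks and N1-C6 breaks, and the pair N5 and N1 leaves as dinitrogen, in which N5-N1 rises to a triple bond. In the same step C3-N2 rises to a double bond, which C3 now holds beside its methyl group, and C6-N8 rises to a double bond, which C6 now holds beside its hydrogen. N8-N2 drops to a single bond. The other product is a ring of six atoms, four of carbon and two of nitrogen, with the two nitrogens adjacent. 30 reactions that we have computed ourselves make up a card (the numbers of one class's reactions, counted together) of this reaction's class: each is, as drawn, a retro-Diels-Alder loss of dinitrogen from the bridged adduct of an azine and an alkene or allene; they all start from the adduct of 3-methyl-1,2,4,5-tetrazine and an (E)-1,2-disubstituted alkene. The level is ωB97M-V/def2-TZVP//B3LYP-D3(BJ)/def2-SVP in the gas phase, the energies are electronic, and a barrier counts from the minimum at the reactant end of the path. Half of the card's barriers lie under 12.0 kcal/mol, half over it; the middle eight tenths reach from 11.4 kcal/mol to 13.0 kcal/mol. On its own members, one left out at a time, the card's estimate errs by 0.6 kcal/mol on the mean and stays within two kcal/mol for 100% of them. For this reaction, left out of the count, the card says 12.0 kcal/mol. For this reaction the calculation gives a barrier of 12.5 kcal/mol. Against the card's middle eight tenths this barrier lies inside the span. Estimate and calculation lie 0.5 kcal/mol apart, the estimate too low; on the mean the card errs by 0.6 kcal/mol, so this miss is about as large. For the two breaking bonds the card keeps two counts: one of the shorter and one of the longer in each reaction; at the saddle point, the card has the shorter breaking bond (N1-C6 here) between 1.77 Å and 1.81 Å in eight of ten reactions and estimates 1.79 Å; calculated: 1.78 Å; the card has the longer breaking bond (C3-N5 here) between 1.81 Å and 1.85 Å in eight of ten reactions and estimates 1.83 Å; calculated: 1.84 Å.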